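`[H]/N=[CH:11]/N.[H]/[N:13]=[CH:5]/[N:12]=[C:2]=C>>[H]/N=[C:11](/N)[C:2](=C)/[N:12]=[CH:5]\[NH2:13]` is the first reaction of this case, and six of its atoms are named here. C11 and H11 sit in `[H]/N=[CH:11]/N`: C11 is a carbon that bears a doubly bonded imine nitrogen, an amino group and the hydrogen H11. C2, N12, C5 and N13 sit in `[H]/[N:13]=[CH:5]/[N:12]=[C:2]=C`. N13 is a terminal imine nitrogen with a hydrogen of its own, doubly bonded to C5. C5 bears one hydrogen and links N13 to N12 by a single bond. N12 is doubly bonded to C2, and C2 is the central carbon of a cumulated unit, with N12 on one side and a methylene end on the other.

`[O:4]=[CH2:9].O=[C:3]=[N:14][OH:10]>>O=[C:3]([N:14]1[O:4][CH2:9]1)[OH:10]` is the second reaction, with five named atoms. O4 and C9 are the oxygen and the carbon of the carbon-oxygen double bond in `[O:4]=[CH2:9]`, and C9 carries two hydrogens besides. C3, N14 and O10 sit in `O=[C:3]=[N:14][OH:10]`. C3 is again the central carbon of a cumulated unit, doubly bonded to an unlabelled oxygen on one side and to N14 on the other. N14 holds the hydroxyl oxygen O10 by a single bond.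

Now the changes in the drawing that ends in `[H]/N=[C:11](/N)[C:2](=C)/[N:12]=[CH:5]\[NH2:13]`. C11-C2 forms and N13-H11 forms, while C11-H11 breaks. H11 thereby leaves C11 and ends on N13, which now carries two hydrogens as an amino group on C5. N13-C5 drops to a single bond, C5-N12 rises to a double bond and C2-N12 drops to a single bond. The reacting atoms H11, C11, C2, N12, C5 and N13 form a ring of six atoms at the transition state. C2 is no longer part of a cumulated unit: it bears C11, N12 and the methylene end, to which it keeps its double bond. C11 keeps its imine nitrogen and its amino group.

The drawing that ends in `O=[C:3]([N:14]1[O:4][CH2:9]1)[OH:10]` tells a different story of bonds. C3-O10 forms, C9-N14 forms and N14-O4 forms, while N14-O10 breaks. The hydroxyl group, with its hydrogen still on O10, thereby passes from N14 to C3. N14-C3 drops to a single bond and C9-O4 drops to a single bond. N14, O4 and C9 make a three-membered ring in the product. C3 now bears the unlabelled carbonyl oxygen, the hydroxyl oxygen O10 and the ring nitrogen N14.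

Read side by side, the drawings have some features in common. Each holds a cumulated unit with a nitrogen in it, and the central carbon of that unit ends with three neighbours. One bond breaks in each. They part in much else. Two bonds form in the first reaction and three in the second. The new bonds of the first join carbon to carbon and nitrogen to hydrogen, those of the second carbon to oxygen, carbon to nitrogen and nitrogen to oxygen. The bond that breaks runs from carbon to hydrogen in the first and from nitrogen to oxygen in the second. The first drawing holds four nitrogen atoms and no oxygen, the second one nitrogen and three oxygens. The first product is an open chain and the second carries a ring.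

Set beside each other, one or more of the bonds that form or break in the first reaction end at a hydrogen atom, in the second reaction none does; both start from two molecules and end as one; the two are paired because their electronic barriers lie within 5.0 kcal/mol, their heavy atoms within three, they share no molecule and are not of one class.

Along its chain, the product of the first reaction holds three double bonds, one to a methylene end and two to nitrogen. The product of the second reaction holds its carbonyl oxygen, its hydroxyl group and its ring nitrogen on one carbon.

Each barrier is counted from the separated molecules; all stand at ωB97M-V/def2-TZVP on geometries from B3LYP-D3(BJ)/def2-SVP in the gas phase. Temperature 298.15 K; zero-point and thermal terms from a frequency calculation at B3LYP-D3(BJ)/def2-SVP.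

The barrier of the first reaction, kind by kind, in kcal/mol: 32.6 (electronic energy), 32.1 (with zero-point energy), 31.0 (enthalpy), 45.0 (free energy, harmonic, 1 atm), 43.0 (free energy, low modes after Grimme, 1 M).

The barrier of the second reaction, kind by kind, in kcal/mol: 32.8 (electronic energy), 33.4 (with zero-point energy), 32.6 (enthalpy), 43.6 (free energy, harmonic, 1 atm), 41.9 (free energy, low modes after Grimme, 1 M).

From 1 atm to 1 M both free-energy barriers fall by 1.9 kcal/mol at 298.15 K (RT ln 24.46): in each reaction two molecules become one saddle point. Apart from the standard state, the last step moves the first reaction's barrier by -0.1 and the second's by +0.2 kcal/mol: the low modes' treatment after Grimme.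

The two barriers, within 1.0 kcal/mol of each other in electronic energy, lie 1.1 kcal/mol apart in free energy (low modes after Grimme, 1 M), the first reaction's the higher. Zero-point energy gives -1.1, the step to enthalpy -0.3, the step to free energy +3.0 and the last step -0.3 kcal/mol to the first reaction's barrier less the second's: in sum +1.3 kcal/mol, from -0.2 kcal/mol in electronic energy to +1.1 kcal/mol in free energy (low modes after Grimme, 1 M); a plus raises the first reaction's barrier against the second's. The largest of the four parts is that of the step to free energy; in 42 of every 100 pairs of this kind (a hydrogen at the changing bonds in one reaction alone; both from two molecules to one) chosen as this one is, computed alike, in which one step leads at all, the same step leads; the step to free energy and zero-point energy pull against each other. Going from enthalpy to free energy (harmonic, 1 atm) moves the first reaction's barrier by +14.0 and the second reaction's by +11.0 kcal/mol: the first reaction's step is the higher by 3.0 kcal/mol. The first reaction: translation +10.7, rotation +5.4, vibrations -2.1 kcal/mol: together the step of +14.0 kcal/mol from enthalpy to free energy (harmonic, 1 atm). The second reaction: translation +10.4, rotation +3.6, vibrations -3.0 kcal/mol: together the step of +11.0 kcal/mol from enthalpy to free energy (harmonic, 1 atm). The gap between the two steps comes from the motion of whole molecules (translation and rotation), 2.1 kcal/mol, and, the same way, from the vibrations, 0.9 kcal/mol; the larger of the two differences comes from the motion of whole molecules in 82 of 100 pairs of this kind in which this step leads. As in 67 of 100 pairs of this kind, the reaction with a hydrogen among the atoms whose bonds form or break has the lower zero-point step; this share is counted over all pairs of the kind, and asks only which zero-point step is the lower.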